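Notes to self on one ring-forming step, forecast against calculation. What the forecaster could see: the two drawn molecules, the product, which bonds change, and the endo, s-cis arrangement of a ring of six reacting atoms. What it did not see: any energy, any length, any bond order.

The reaction as drawn is `N#C/[CH:5]=[CH:3]/[CH:8]=[CH2:6].O=C(C(F)(F)F)[CH:9]=[CH2:7]>>N#C[C@@H:5]1[CH:3]=[CH:8][CH2:6][CH2:7][C@@H:9]1C(=O)C(F)(F)F`. For the names used below, partner A is `[CH2:6]=[CH:8]/[CH:3]=[CH:5]/C#N`, which bears C3, C5, C6 and C8, and partner B is `[CH2:7]=[CH:9]C(=O)C(F)(F)F`, which bears C7 and C9. Reading the drawings: C5 bears the cyano group and C6 is the methylene end of the four-carbon chain. In the other molecule C9 bears the trifluoromethyl ketone group and C7 is the methylene end. C6-C7 forms and C5-C9 forms, which closes a six-membered ring. C6-C8 drops to a single bond, C3-C5 drops to a single bond, C7-C9 drops to a single bond, and C8-C3 rises to a double bond.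

Now the forecast, retold briefly. The forecaster reasoned that the trifluoromethyl ketone makes the alkene very electron-poor. It reasoned that the cyano group on C5 also pulls electrons out of the four-carbon chain, so the orbital match should be weaker than for an ideal pair. The barrier was therefore expected to sit somewhat above that of an ideal pair, but the forecaster thought that the ketone would still keep it moderate. On geometry, the forecaster argued that C9 can best stabilise charge when its bond lags, so C5-C9 should be the longer of the two new bonds. The forecaster thought that the cyano group on C5 pushes the same way. C6-C7 joins two unsubstituted carbons and was expected to be well advanced. From this uneven pair of contacts the forecaster judged that the position of the transition state would be central.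

On to the optimised saddle point, geometry before energy. It is a true saddle point with a single imaginary frequency of 454i cm-1, and C6-C7 makes up 96% of the stretching of the two forming bonds in the imaginary mode. The bond between the two methylene ends comes out as C6-C7 measuring 1.99 Å at the transition state. The forecast of 2.08 Å for C6-C7 was 0.09 Å too long, which counts as a hit. For reference, the path ends with C6-C7 measuring 1.53 Å at the product end of the path.

The bond between the two substituted carbons is next: the saddle point has C5-C9 measuring 2.80 Å at the transition state. On this distance, the forecast of 2.48 Å for C5-C9 was 0.32 Å too short. In the finished ring the calculation has C5-C9 measuring 1.55 Å at the product end of the path.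

How far along are the bonds? A definition is needed here: by bond order is meant the Wiberg bond order in the IAO basis, by charge the IAO charge, at B3LYP-D3(BJ)/def2-SVP. At the saddle point C6-C7 stands at 49% of its change in bond order at the transition state, and C5-C9 stands at 13% of its change in bond order. Over both, the two forming bonds have made 31% of their change in bond order on average. Where that places the saddle point on the path: the blind forecast that the transition state would be central does not hold: the transition state is early. As to the course of the path, the path runs in two stages through a single transition state, with no minimum between them.

A look at charge flow and orbitals, for my own orientation. Between the fragments, partner A has given up 0.12 e of charge at the transition state. On the frontier orbitals, the gap from the HOMO of partner A to the LUMO of partner B at B3LYP-D3(BJ)/def2-SVP, 4.5 eV, is smaller than the gap from the HOMO of partner B to the LUMO of partner A at B3LYP-D3(BJ)/def2-SVP, 5.6 eV.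

Energies come now. The convention, noted once: what follows is electronic energy with zero-point energy at ωB97M-V/def2-TZVP on geometries from B3LYP-D3(BJ)/def2-SVP in the gas phase wherever nothing else is named, with each barrier counted from the separated molecules. The decomposition is only available in the geometry method: the 15.5 kcal/mol of electronic energy to distort partner A, the 12.4 kcal/mol of electronic energy to distort partner B and the electronic interaction energy of -21.8 kcal/mol between them add up to the barrier of 6.1 kcal/mol in electronic energy above the separated molecules at B3LYP-D3(BJ)/def2-SVP in the gas phase. Across the whole step the calculation finds a reaction energy of -36.5 kcal/mol in electronic energy with zero-point energy between the separate, relaxed molecules of the two sides at ωB97M-V/def2-TZVP//B3LYP-D3(BJ)/def2-SVP in the gas phase. The climb to the saddle point is a barrier in electronic energy with zero-point energy above the separated molecules at ωB97M-V/def2-TZVP//B3LYP-D3(BJ)/def2-SVP in the gas phase that comes to 16.4 kcal/mol. The blind forecast of 19.0 kcal/mol for the barrier in electronic energy with zero-point energy above the separated molecules at ωB97M-V/def2-TZVP//B3LYP-D3(BJ)/def2-SVP in the gas phase was 2.6 kcal/mol too high.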